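Which number is the barrier of this step, when one saddle point gets several numbers quoted for it?

Begin with the ring of atoms in which the bonds change, and take it from the reaction as drawn: `CS[C:6]([O:1][CH2:5][C:9](OC(F)(F)F)=[CH2:4])=[S:2]>>CS[C:6](=[O:1])[S:2][CH2:4][C:9](OC(F)(F)F)=[CH2:5]`. Walk from O1 to C5, on to C9 and C4, across to S2, then to C6 and back to O1. That makes six atoms, and the gap between C4 and S2 is closed by the bond that forms. At the saddle point these six atoms lie in a chair. On the left, C5 is bonded to O1, and S2 is the doubly bonded atom on C6. S2-C4 forms and O1-C5 breaks. C6-O1 rises to a double bond and S2-C6 drops to a single bond. C5-C9 rises to a double bond and C9-C4 drops to a single bond. The trifluoromethoxy group stays on C9, and the methylthio group stays on C6.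

The step drawn here, read from left to right, is a concerted [3,3] rearrangement of an O-allylic thiono compound to the S-allylic thiolo compound.

Now to your question, in three parts. How high does the saddle point lie above the reactant? How does that height move when the level of theory changes on the same geometries? And where does the step end?

A height needs a convention, so let us name ours. The setting, unless another is named: electronic energy, ωB97M-V/def2-TZVP//B3LYP-D3(BJ)/def2-SVP, the gas phase; a barrier is measured from the reactant at its lowest located minimum. For this rearrangement the calculation finds a barrier in electronic energy above the reactant at its lowest located minimum at ωB97M-V/def2-TZVP//B3LYP-D3(BJ)/def2-SVP in the gas phase that comes to 31.8 kcal/mol.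

Now hold the geometries still and change the level of theory alone. On the geometries optimised at B3LYP-D3(BJ)/def2-SVP, the saddle point's and those of the minima on both sides, the barrier in electronic energy above the reactant at its lowest located minimum in the gas phase comes to 26.9 kcal/mol at B3LYP-D3(BJ)/def2-SVP, 28.3 kcal/mol at B3LYP/6-31G(d), 32.6 kcal/mol at ωB97X-D/def2-TZVP and 31.8 kcal/mol at ωB97M-V/def2-TZVP. Each of these numbers belongs to the one saddle point.

How far does each level sit from the one that produced the geometries? With B3LYP-D3(BJ)/def2-SVP as the reference, B3LYP/6-31G(d)//B3LYP-D3(BJ)/def2-SVP gives a barrier, counted from the reactant at its lowest located minimum, that is 1.4 kcal/mol higher, in electronic energy in the gas phase. In the same way, with B3LYP-D3(BJ)/def2-SVP as the reference, ωB97X-D/def2-TZVP//B3LYP-D3(BJ)/def2-SVP gives a barrier, counted from the reactant at its lowest located minimum, that is 5.7 kcal/mol higher, in electronic energy in the gas phase.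

That leaves the end of the step. The rearrangement has a -17.0 kcal/mol reaction energy in electronic energy between the minima at the two ends of the path at B3LYP-D3(BJ)/def2-SVP in the gas phase. It also has a -18.8 kcal/mol reaction energy in electronic energy between the minima at the two ends of the path at ωB97M-V/def2-TZVP//B3LYP-D3(BJ)/def2-SVP in the gas phase.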